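How high a barrier separates these two molecules from their product? You start from the drawing: `N#CC[C:5](CC#N)=[O+:4][O-:1].CC[OH:2]>>CC[O:2][C:5](CC#N)(CC#N)[O:4][OH:1]`. The step drawn here, read from left to right, is an addition of the O-H bond of a single water or alcohol molecule across a carbonyl oxide, computed in the gas phase. Partner A is `N#CC[C:5](CC#N)=[O+:4][O-:1]`, which bears O1, O4 and C5, and partner B is `CC[OH:2]`, which bears O2 and H2.

What has to change? Count with me: C5-O2 forms, O1-H2 forms, O2-H2 breaks, and C5-O4 drops to a single bond. Now look at the neighbours. O4 carries the formal positive charge and is bonded to C5 and to O1, which carries the formal negative charge. C5 also bears two identical arms, each a methylene group with a cyano group on its end.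

That leaves you with some open questions. Does H2 travel from O2 to O1 in the same event that joins O2 to C5, or does an intermediate come between? How far has each bond come at the transition state? Which partner gives electrons, and which one pays for the shape?

A word on terms: charges are IAO charges and bond orders are Wiberg bond orders in the IAO basis, at B3LYP-D3(BJ)/def2-SVP. Take the intermediate question now. The path has a single stage, and along the path O1-H2 and O2-H2 change together.

Go to the saddle point, where the optimised structure has 2.03 Å for C5-O2 and 1.54 Å for O1-H2 and 1.05 Å for O2-H2 at the transition state. How far has each bond come? C5-O2 has covered 31% of the way to its product bond order, O1-H2 has covered 18% of the way to its product bond order, and O2-H2 has covered 17% of the way to its product bond order. The three forming and breaking bonds have made 22% of their change in bond order on average, and the transition state is early.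

Next come the energies. Unless the sentence names something else, read every energy as electronic energy at ωB97M-V/def2-TZVP on geometries from B3LYP-D3(BJ)/def2-SVP in the gas phase and every barrier as measured from the complex of the two partners.

Who gives electrons? Start with the frontier orbitals: the gap from the HOMO of partner B to the LUMO of partner A at B3LYP-D3(BJ)/def2-SVP, 4.2 eV, is smaller than the gap from the HOMO of partner A to the LUMO of partner B at B3LYP-D3(BJ)/def2-SVP, 8.7 eV. On the oxygen of partner B, the calculation has -0.57 e on O2 at the reactant end of the path and -0.47 e on O2 at the transition state.

Who pays for the shape? The electronic distortion energy of partner A at B3LYP-D3(BJ)/def2-SVP in the gas phase, 17.1 kcal/mol, is larger than that of partner B, 3.6 kcal/mol. Against that cost stands an electronic interaction energy of -30.9 kcal/mol between the two distorted partners at the transition state at B3LYP-D3(BJ)/def2-SVP in the gas phase.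

So how high is the barrier? You arrive at a 4.3 kcal/mol barrier at ωB97M-V/def2-TZVP//B3LYP-D3(BJ)/def2-SVP in the gas phase, in electronic energy, above the complex of the two partners. And where does the step end? It closes with a -42.4 kcal/mol reaction energy at ωB97M-V/def2-TZVP//B3LYP-D3(BJ)/def2-SVP in the gas phase, in electronic energy, between the minima at the two ends of the path.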